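`CC[C:4](CC)=[O+:3][O-:7].C[NH:8]C`

Reacting atoms first: two ethyl groups sit on C4 of the carbonyl oxide, and two methyl groups and the hydrogen H8 sit on N8 of the amine, as drawn in `CC[C:4](CC)=[O+:3][O-:7].C[NH:8]C>>CC[C:4](CC)([O:3][OH:7])[N:8](C)C`.

As drawn, from left to right, this step is an addition of an N-H bond across a carbonyl oxide.

Left side, molecule one: `CC[C:4](CC)=[O+:3][O-:7]`, a chain of three reacting atoms running C4, O3, O7. C4 carries a double bond to O3, the middle oxygen O3 has a formal plus charge, and the terminal oxygen O7 has a formal minus charge; the molecule is neutral overall. Left side, molecule two: `C[NH:8]C`, dimethylamine, a neutral secondary amine whose only hydrogen on nitrogen is H8. Right side: `CC[C:4](CC)([O:3][OH:7])[N:8](C)C`, one neutral molecule, and the formal charges on O3 and O7 are gone from it.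

Now the bonds. C4-N8 forms, joining the amine nitrogen to the carbon of the carbonyl oxide. O7-H8 forms at the terminal oxygen, and N8-H8 breaks. C4-O3 drops to a single bond. Note for later: C4 has three neighbours on the left and four on the right, all through single bonds. N8 ends up as a tertiary amine nitrogen, and the oxygen pair ends up as a hydroperoxide chain on C4, with O7 as its hydrogen-bearing end.

In this class two molecules become one; the level is B3LYP-D3(BJ)/def2-SVP in the gas phase, for geometries and harmonic frequencies too; each reaction energy is the difference between the separate, relaxed molecules of the two sides: what the product side has, less what the reactant side has; ideal gases, 1 atm for each species, 298.15 K: so the free energies are defined; the entropy term is the step's change of entropy times minus the temperature, and entropy that is lost gives that term a plus sign.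

This step's reaction energy is -41.2 kcal/mol in electronic energy and -24.2 kcal/mol in free energy: a correction of +17.0 kcal/mol.

By itself the entropy term is +14.1 kcal/mol: of two molecules' translation and rotation only one molecule's is left in the product; zero-point energy and thermal enthalpy make up the other +2.9 kcal/mol of the correction.

Whatever the class, over 30,148 computed steps in which two molecules become one, the largest with 28 non-hydrogen atoms, the median of the corrections is +18.1 kcal/mol and four in five fall between +16.0 kcal/mol and +19.8 kcal/mol; so the rule by the count of molecules reads, for a step of no known class: its electronic reaction energy plus 18.1 kcal/mol, with 2.1 kcal/mol as the margin. That margin comes from the classes counted, most of them cycloadditions, and does not hold for every class: many steps that join two molecules add only about 15 kcal/mol.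

Taken by itself, this class has 41 counted steps with a median correction of +15.8 kcal/mol, and +13.9 kcal/mol to +17.2 kcal/mol holds four in five; this step's own correction lies inside that range.

The class's own rule puts the reaction energy in free energy of a further step of the class at its electronic reaction energy plus 15.8 kcal/mol, margin 1.9 kcal/mol, the greatest distance from the median inside that range; at least four in five of the counted steps lie within it; it is the correction's spread that the margin measures: how accurate the reaction energy is at this level is another matter.

For this step the count of molecules alone leads to -23.1 kcal/mol, the calculation to -24.2 kcal/mol: a gap of 1.1 kcal/mol, inside the count's margin of 2.1 kcal/mol.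

The class's rule on this step: -41.2 kcal/mol plus 15.8 kcal/mol gives -25.4 kcal/mol, which lies 1.2 kcal/mol from the computed -24.2 kcal/mol, inside the class's margin of 1.9 kcal/mol; on this step the rule by the count of molecules is the closer of the two.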